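`C/[CH:2]=[N+:1](/C)[O-:6].C[C:5](CO)=[CH2:3]`

Start with what sits on the reacting atoms. The nitrone carbon C2 carries a methyl group and one hydrogen, and the nitrogen N1 beside it carries a second methyl group and the oxygen O6. On the alkene, C3 is a plain methylene end, while C5 bears a methyl group and a hydroxymethyl group. As drawn, the step reads `C/[CH:2]=[N+:1](/C)[O-:6].C[C:5](CO)=[CH2:3]>>C[C@H:2]1[N:1](C)[O:6][CH2:3][C@:5]1(C)CO`. As drawn, from left to right, this step is a 1,3-dipolar cycloaddition of a nitrone to an alkene. Two bonds must form, C2-C5 and O6-C3, and the product has a new ring of five atoms. C2-N1 drops to a single bond, and so does C5-C3. C5 ends up with four carbon neighbours.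

The forecaster reasoned that trading two pi bonds for two sigma bonds would make the reaction clearly exothermic. A new quaternary centre at C5 should temper that slightly. The forecaster judged the substituted end to be the costly one, and it expected a barrier a little above that of a simple nitrone with a terminal alkene. The hydroxyl group might pay back part of that cost through a weak contact with the nitrone oxygen.

Now for the height of the climb. Unless the sentence names something else, read every energy as electronic energy at ωB97M-V/def2-TZVP on geometries from B3LYP-D3(BJ)/def2-SVP in the gas phase and every barrier as measured from the separated molecules. The calculation finds a 19.9 kcal/mol barrier at ωB97M-V/def2-TZVP//B3LYP-D3(BJ)/def2-SVP in the gas phase, in electronic energy, above the separated molecules. The blind forecast of 16.5 kcal/mol for the barrier in electronic energy above the separated molecules at ωB97M-V/def2-TZVP//B3LYP-D3(BJ)/def2-SVP in the gas phase lies 3.4 kcal/mol under the calculated value.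

That figure comes from bare electronic energy. Zero-point energy comes in first, and the saddle point then shows a 21.7 kcal/mol barrier at ωB97M-V/def2-TZVP//B3LYP-D3(BJ)/def2-SVP in the gas phase, in electronic energy with zero-point energy, above the separated molecules. Enthalpy comes next, with a 20.8 kcal/mol barrier at ωB97M-V/def2-TZVP//B3LYP-D3(BJ)/def2-SVP in the gas phase, in enthalpy, above the separated molecules. For free energy, the computed value is a 35.3 kcal/mol barrier at ωB97M-V/def2-TZVP//B3LYP-D3(BJ)/def2-SVP in the gas phase, in free energy (harmonic, 1 atm), above the separated molecules. The treatment of low modes after Grimme places each vibration's entropy between that of a harmonic oscillator and that of a free rotor, the softer the vibration the closer to the rotor, and it leaves zero-point energy and enthalpy harmonic. Under that treatment the step shows a 35.6 kcal/mol barrier at ωB97M-V/def2-TZVP//B3LYP-D3(BJ)/def2-SVP in the gas phase, in free energy (low modes after Grimme, 1 atm), above the separated molecules. Changing the standard state gives a 33.4 kcal/mol barrier at ωB97M-V/def2-TZVP//B3LYP-D3(BJ)/def2-SVP in the gas phase, in free energy (harmonic, 1 M), above the separated molecules. Both treatments at once give a 33.7 kcal/mol barrier at ωB97M-V/def2-TZVP//B3LYP-D3(BJ)/def2-SVP in the gas phase, in free energy (low modes after Grimme, 1 M), above the separated molecules.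

The method can be swapped while the structures stay put. Level after level on the same structures (the saddle point and the minima on both sides, from B3LYP-D3(BJ)/def2-SVP), the barrier in electronic energy above the separated molecules in the gas phase reads 13.8 kcal/mol at B3LYP-D3(BJ)/def2-SVP, 18.1 kcal/mol at M06-2X/6-311+G(d,p), 13.0 kcal/mol at PBE0-D3(BJ)/def2-SVP, 21.9 kcal/mol at ωB97X-D/def2-TZVP and 19.9 kcal/mol at ωB97M-V/def2-TZVP. Read one by one, with B3LYP-D3(BJ)/def2-SVP as the reference, M06-2X/6-311+G(d,p)//B3LYP-D3(BJ)/def2-SVP gives a barrier, counted from the separated molecules, that is 4.3 kcal/mol higher, in electronic energy in the gas phase. Next, with B3LYP-D3(BJ)/def2-SVP as the reference, ωB97X-D/def2-TZVP//B3LYP-D3(BJ)/def2-SVP gives a barrier, counted from the separated molecules, that is 8.1 kcal/mol higher, in electronic energy in the gas phase. With B3LYP-D3(BJ)/def2-SVP as the reference, PBE0-D3(BJ)/def2-SVP//B3LYP-D3(BJ)/def2-SVP moves the barrier, counted from the separated molecules, by no more than 0.8 kcal/mol, in electronic energy in the gas phase: the two values count as about the same.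

That leaves the far side of the saddle point. The step delivers a reaction energy of -22.2 kcal/mol at ωB97M-V/def2-TZVP//B3LYP-D3(BJ)/def2-SVP in the gas phase, in electronic energy, between the minima at the two ends of the path. The same minima carry a reaction energy of -16.7 kcal/mol at B3LYP-D3(BJ)/def2-SVP in the gas phase, in electronic energy, between the minima at the two ends of the path. The step also shows a reaction energy of -30.6 kcal/mol at ωB97M-V/def2-TZVP//B3LYP-D3(BJ)/def2-SVP in the gas phase, in electronic energy, between the separate, relaxed molecules of the two sides. The blind forecast of -29.0 kcal/mol for the reaction energy in electronic energy between the separate, relaxed molecules of the two sides at ωB97M-V/def2-TZVP//B3LYP-D3(BJ)/def2-SVP in the gas phase lies 1.6 kcal/mol over the calculated value and counts as a hit.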